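`CC[CH2:4][O:1][C:9](N)=O>>CC[CH:4]=[O:1].N[CH:9]=O` is the first reaction, and `C#C[N:12](C)[CH2:5][NH:8][CH:2]=C>>[NH:8]=[CH2:5].C#C[N:12](C)[CH:2]=C` is the second reaction. Which barrier stands higher, the one for propyl carbamate coming apart into propanal and formamide, or the one for the ethynyl amine passing its vinyl group across to its other nitrogen and shedding methanimine, and how does the gap between them differ from electronic energy to free energy?

When I get a scheme like these, I mark the named atoms and check what each one holds on either side of the arrow. Start with the carbamate. A propyl chain ends at C4, and C4 carries O1. O1 is joined to C9, the carbonyl carbon, which also carries an amino group. H4 sits on C4, next to another hydrogen. The other hydrogens of the molecule sit along the chain and on the amino group, and none of those atoms bears a label.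

In this step C4-H4 breaks and C9-O1 breaks. H4 lands on C9, and C9-H4 forms. C4-O1 rises to a double bond. C9 starts with O1, the carbonyl oxygen and the amino nitrogen, and it ends with the former H4 in the place of O1. O1 starts as a link between two carbons and ends as a carbonyl oxygen on C4 alone. C4 leaves as the aldehyde carbon of propanal, still holding its chain, and C9 leaves as the carbon of formamide. At the end there is an aldehyde group that was absent at the start, and the carbamate link is gone. The reacting atoms C4, O1, C9 and H4 form a ring of four atoms at the saddle point.

Now the amine. N12 carries an ethynyl group, a methyl group and C5. C5 is a methylene carbon bridging N12 and N8. N8 holds a hydrogen and C2, the vinyl carbon that bears the link to nitrogen. The hydrogens in this drawing sit on the alkyne end, the methyl group, C5, N8 and the vinyl group, and each stays on its own atom from start to end.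

In this step N8-C2 breaks and C5-N12 breaks. N12-C2 forms, and C5-N8 rises to a double bond. The vinyl group has moved from N8 to N12. C5 starts between two nitrogens and ends bound to N8 alone, keeping its hydrogens. N8 keeps its hydrogen and leaves with C5 as methanimine. N12 keeps its ethynyl and methyl groups and takes on the vinyl group, and the result is an amine with three different carbon groups on its nitrogen. The triple bond carries no label and stays as drawn. The reacting atoms C2, N8, C5 and N12 form a ring of four atoms at the saddle point.

Side by side, the tally of changes reads alike: one bond forms, two bonds break, and one bond rises to a double bond. The new double bond joins carbon to oxygen in the first reaction and carbon to nitrogen in the second reaction. The groups around those changes differ in many ways: a carbonyl group and a chain oxygen in the carbamate, two amine nitrogens, a triple bond and a vinyl group in the amine. Put the two reactions on one page, and in the first reaction a hydrogen is among the atoms whose bonds form or break, in the second reaction none is; both start from one molecule and end as more than one; the two are paired because their electronic barriers lie within 5.0 kcal/mol, their heavy atoms within three, they share no molecule and are not of one class.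

The level is ωB97M-V/def2-TZVP on geometries from B3LYP-D3(BJ)/def2-SVP in the gas phase throughout; each barrier is counted from the minimum at the reactant end of the path. A frequency calculation at B3LYP-D3(BJ)/def2-SVP gives the zero-point and thermal terms; the temperature is 298.15 K.

From electronic energy to free energy, the first reaction's barrier in kcal/mol reads 88.3 (electronic energy), 84.4 (zero-point energy added), 84.1 (enthalpy), 85.4 (free energy, harmonic, 1 atm), 84.8 (free energy, low modes after Grimme, 1 M). From electronic energy to free energy, the second reaction's barrier in kcal/mol reads 83.5 (electronic energy), 81.4 (zero-point energy added), 80.7 (enthalpy), 83.2 (free energy, harmonic, 1 atm), 82.5 (free energy, low modes after Grimme, 1 M).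

From 1 atm to 1 M neither free-energy barrier moves: in each reaction one species becomes one saddle point. What is left of the last step once the standard state is set aside, about -0.5 in the first reaction and about -0.7 kcal/mol in the second, is the low modes' treatment after Grimme.

The first reaction's barrier is the higher in both: by 4.8 kcal/mol in electronic energy and by 2.3 kcal/mol in free energy (low modes after Grimme, 1 M), a gap narrower by 2.5 kcal/mol. Step by step, the first reaction's barrier less the second's changes by -1.8 with zero-point energy, by +0.4 on the way to enthalpy, by -1.2 on the way to free energy and by +0.1 kcal/mol in the last step; a plus raises the first reaction's barrier against the second's. No other step moves the gap as far as zero-point energy does; in 81 of every 100 pairs of this kind (a hydrogen at the changing bonds in one reaction alone; both from one molecule to more than one) chosen as this one is, computed alike, in which one step leads at all, the same step leads. With zero-point energy the first reaction's barrier changes by -3.9 and the second reaction's by -2.1 kcal/mol: the lower step is the first reaction's.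

In the carbamate, C4-H4, the bond that breaks at the hydrogen, sits on the chain carbon joined to O1. As drawn, the first reaction starts with nine bonds to hydrogen, the second with ten. The first reaction has nine modes above 2,500 cm-1 in the reactant and eight at the saddle point; the second has ten and ten; in both the first count equals the number of bonds to hydrogen atoms; C4-H4, the one bond to hydrogen that breaks in the first reaction, stands beside one such mode that is missing at its saddle point; the second reaction has no bond to hydrogen that breaks and keeps every such mode. The first reaction's zero-point step has -5.0 from the modes above 2,500 cm-1 and +1.1 kcal/mol from all other modes together, the second's -0.1 and -2.0 kcal/mol: the part of the modes above 2,500 cm-1 is the lower in the first reaction. In this pair, as in 82 of 100 of its kind, the lower zero-point step is that of the reaction with a hydrogen among the atoms whose bonds form or break; here every pair of the kind is counted, whichever step leads, and only the two zero-point steps are compared. The modes above 2,500 cm-1 are the stretches of the bonds to hydrogen; in the first reaction the hydrogen whose bond breaks has no such stretch at the saddle point, and that stretch's zero-point energy comes off the barrier; of the gap of 4.9 kcal/mol that the modes above 2,500 cm-1 put between the two zero-point steps, all other modes together close 3.1 kcal/mol again.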